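Bonds to make and break in `C1CC1[N+:6](=[CH2:4])[O-:9].C/[CH:2]=[N:1]/C>>C[C@@H:2]1[O:9][N:6](C2CC2)[CH2:4][N:1]1C`: C4-N1 and O9-C2 form, and C4-N6 and N1-C2 each drop to a single bond. No atom pair drawn as bonded on the left comes apart completely. The step drawn here, read from left to right, is a 1,3-dipolar cycloaddition of a nitrone to an imine.

Now the partners. The nitrone `[CH2:4]=[N+:6]([O-:9])C1CC1` has its formal positive charge on N6 and its formal negative charge on O9. N6 is double-bonded to the methylene carbon C4, single-bonded to O9, and also holds a cyclopropyl ring through one of that ring's three carbons. C4 bears two hydrogens. The imine `C/[CH:2]=[N:1]/C` has its double bond between N1 and C2. C2 bears a methyl group and one hydrogen, N1 bears a methyl group, and the two methyl groups are drawn on opposite sides of that double bond.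

The product `C[C@@H:2]1[O:9][N:6](C2CC2)[CH2:4][N:1]1C` is a saturated ring running C2, O9, N6, C4, N1 and back to C2, with no formal charges left. C4 now bears N6, N1 and its two hydrogens. O9 links N6 to C2. C2 is a stereocentre, drawn with one defined configuration, and bears O9, N1, its methyl group and its hydrogen. At the saddle point the reacting atoms form a ring of five atoms, in the exo arrangement.

Both barriers count from the separated molecules, at B3LYP-D3(BJ)/def2-SVP, with geometries and harmonic frequencies of that level, as ideal gases at 298.15 K and 1 atm each; in this class two molecules meet at the saddle point. To reach a free energy of activation the electronic barrier is corrected for zero-point energy, for thermal enthalpy and, through minus the temperature times its change, for entropy. This step's barrier goes from 7.1 kcal/mol in electronic energy to 21.9 kcal/mol in free energy: by +14.8 kcal/mol. Taken alone the entropy term amounts to +13.5 kcal/mol; joining two freely moving molecules into one unit at the saddle point trades translation and rotation for vibration. +15.0 kcal/mol is the median correction over 64 of the class's steps, and +14.4 kcal/mol to +15.8 kcal/mol holds four in five of them; the step told here lies inside that range. To estimate a further step of this class, add 15.0 kcal/mol to its electronic barrier and expect to be within 0.8 kcal/mol, as for at least four in five counted steps. Applied here the rule yields 22.1 kcal/mol, the calculation 21.9 kcal/mol; that leaves 0.2 kcal/mol, which is inside the margin.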